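How does `C[CH:3](C)[C:6](N)(N(N)N)[OH:9]>>C[CH2:3]C.NN(N)[C:6](N)=[O:9]` actually run, bond by bond?

Let us start with the bonds that have to be made and broken. C3-H9 forms. H9-O9 breaks, and C3-C6 breaks. C6-O9 rises to a double bond. That makes one bond formed and two broken, with one bond gaining in order as well. Four atoms carry all of this: C3, C6, O9 and H9.

Now put those atoms back into the molecules. The reactant is `C[CH:3](C)[C:6](N)(N(N)N)[OH:9]`. C6 carries four groups: an amino group, the oxygen O9 with its hydrogen H9, a nitrogen that bears two amino groups of its own, and C3. C3 carries two methyl groups and one hydrogen. On the other side stand two molecules, `C[CH2:3]C` and `N[C:6](=[O:9])N(N)N`. In the one, C3 holds the former H9 where it once held C6. In the other, C6 has three neighbours and O9 carries no hydrogen. H9 starts on O9 and ends on C3, and in the reactant both of these atoms are bonded to C6. At the transition state the reacting atoms form a ring of four atoms.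

Three things are open, and I will leave them as questions until the path answers them. Where along the path does the transition state lie? How high does it stand? And do the bonds at H9 change together, or one after the other?

To answer, we walk from the reactant end to the product end. One convention for the walk: what follows is electronic energy at B3LYP-D3(BJ)/def2-SVP in the gas phase wherever nothing else is named, with each barrier counted from the minimum at the reactant end of the path. By bond order is meant the Wiberg bond order in the IAO basis.

Take a point on the way up and read three bonds there: the contact between C3 and H9, the bond H9-O9 and the bond C3-C6. 26% into the stretch of the path in which the bonds change, the electronic energy at B3LYP-D3(BJ)/def2-SVP in the gas phase stands at 29.0 kcal/mol above the minimum at the reactant end of the path; C3-H9 is 2.37 Å long (bond order 0.00), H9-O9 is 0.96 Å long (0.85), C3-C6 is 2.11 Å long (0.67).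

Now move on toward the top of the path, and keep your eye on C3, C6 and O9. Where is that top? The transition state lies at 73% of the stretch of the path in which the bonds change. Judged by how far the bond changes have come, the transition state is central. Set C3-C6 beside the two bonds at H9. C3-C6 is further along than C3-H9 at the transition state, and at the transition state, C3-C6 is further along than H9-O9.

How high is the top? The climb to it comes to a 48.9 kcal/mol barrier in electronic energy above the minimum at the reactant end of the path at B3LYP-D3(BJ)/def2-SVP in the gas phase. Beside that stands a 55.6 kcal/mol barrier in electronic energy above the minimum at the reactant end of the path at ωB97M-V/def2-TZVP//B3LYP-D3(BJ)/def2-SVP in the gas phase.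

Step on along the path and read the same three bonds once more, with H9 now the atom to watch. 75% into the stretch of the path in which the bonds change, the electronic energy at B3LYP-D3(BJ)/def2-SVP in the gas phase stands at 48.8 kcal/mol above the minimum at the reactant end of the path; C3-H9 is 1.73 Å long (bond order 0.22), H9-O9 is 1.07 Å long (0.56), C3-C6 is 2.53 Å long (0.16). At 75% of that stretch the path is not yet at its end: the energy there lies 79.6 kcal/mol above the minimum at the product end of the path. The calculation finds a reaction energy in electronic energy between the minima at the two ends of the path at B3LYP-D3(BJ)/def2-SVP in the gas phase that comes to -30.8 kcal/mol.

What of the two bonds at H9, then: do they change together, or one after the other? H9-O9 is half changed at 79% of the stretch of the path in which the bonds change, and C3-H9 is half changed at 81% of that stretch. Along the path H9-O9 and C3-H9 change together.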